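What has to be known is what stands on the reacting atoms in `C[C:8](Cl)=[CH2:3].O=[N+]([O-])c1cccc([C:7](=[O:10])[O:4][OH:9])c1>>C[C@:8]1(Cl)[CH2:3][O:9]1.O=[N+]([O-])c1cccc([C:7]([OH:10])=[O:4])c1`. C8 carries a methyl group and a chlorine, and C3 is a methylene end. O9 bears H9 and is tied through O4 to C7, which also holds O10 and a ring with a nitro group. The step drawn here, read from left to right, is an epoxidation of an alkene by a peracid (the Prilezhaev reaction). Read from the drawing, C3-O9, C8-O9 and H9-O10 form, while O9-H9 and O9-O4 break.

How hard should that be? The forecaster reasoned that the nitro group would make O9 more electrophilic and lower the barrier. It reasoned that the methyl group on C8 would stabilise developing positive character there. The forecaster argued that the chlorine on C8 would withdraw inductively and raise the barrier on balance. The forecaster expected the step to run downhill, since a weak O9-O4 bond would be traded for two carbon-oxygen bonds and an oxygen-hydrogen bond at the price of the carbon-carbon pi bond and the O9-H9 bond.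

A barrier needs a convention before it means anything. Unless something else is named, an energy here is an electronic energy at ωB97M-V/def2-TZVP on geometries from B3LYP-D3(BJ)/def2-SVP in the gas phase and a barrier is counted from the separated molecules. The climb comes out as a 23.2 kcal/mol barrier at ωB97M-V/def2-TZVP//B3LYP-D3(BJ)/def2-SVP in the gas phase, in electronic energy, above the separated molecules. The blind forecast of 19.0 kcal/mol for the barrier in electronic energy above the separated molecules at ωB97M-V/def2-TZVP//B3LYP-D3(BJ)/def2-SVP in the gas phase lies 4.2 kcal/mol under the calculated value.

Is that the only honest height? Zero-point energy is the vibrational energy that a molecule keeps even in its lowest state, and the bare electronic energy leaves it out. Including it, the calculation has a 23.0 kcal/mol barrier at ωB97M-V/def2-TZVP//B3LYP-D3(BJ)/def2-SVP in the gas phase, in electronic energy with zero-point energy, above the separated molecules. Enthalpy brings a 23.1 kcal/mol barrier at ωB97M-V/def2-TZVP//B3LYP-D3(BJ)/def2-SVP in the gas phase, in enthalpy, above the separated molecules. Free energy comes next, with a 34.0 kcal/mol barrier at ωB97M-V/def2-TZVP//B3LYP-D3(BJ)/def2-SVP in the gas phase, in free energy (harmonic, 1 atm), above the separated molecules. The treatment of low modes is the next thing to ask about, and here stands a 35.8 kcal/mol barrier at ωB97M-V/def2-TZVP//B3LYP-D3(BJ)/def2-SVP in the gas phase, in free energy (low modes after Grimme, 1 atm), above the separated molecules. The standard state is the remaining choice, and it brings a 32.1 kcal/mol barrier at ωB97M-V/def2-TZVP//B3LYP-D3(BJ)/def2-SVP in the gas phase, in free energy (harmonic, 1 M), above the separated molecules and a 33.9 kcal/mol barrier at ωB97M-V/def2-TZVP//B3LYP-D3(BJ)/def2-SVP in the gas phase, in free energy (low modes after Grimme, 1 M), above the separated molecules.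

What happens when only the method is exchanged? Level after level on the same structures (the saddle point and the minima on both sides, from B3LYP-D3(BJ)/def2-SVP), the barrier in electronic energy above the separated molecules in the gas phase reads 11.4 kcal/mol at B3LYP-D3(BJ)/def2-SVP, 24.6 kcal/mol at M06-2X/6-311+G(d,p), 25.1 kcal/mol at M06-2X/6-31G(d), 16.4 kcal/mol at PBE0-D3(BJ)/def2-TZVP and 23.2 kcal/mol at ωB97M-V/def2-TZVP. Against the geometry's own level, in electronic energy in the gas phase, the change from B3LYP-D3(BJ)/def2-SVP to M06-2X/6-311+G(d,p)//B3LYP-D3(BJ)/def2-SVP raises the barrier, counted from the separated molecules, by 13.2 kcal/mol. With the other basis set, in electronic energy in the gas phase, the change from B3LYP-D3(BJ)/def2-SVP to M06-2X/6-31G(d)//B3LYP-D3(BJ)/def2-SVP raises the barrier, counted from the separated molecules, by 13.7 kcal/mol. For the remaining functional, in electronic energy in the gas phase, the change from B3LYP-D3(BJ)/def2-SVP to PBE0-D3(BJ)/def2-TZVP//B3LYP-D3(BJ)/def2-SVP raises the barrier, counted from the separated molecules, by 5.0 kcal/mol.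

What does a surrounding continuum do to the climb? For the one solvent, at B3LYP-D3(BJ)/def2-SVP, in electronic energy, a conductor-like polarizable continuum model of acetonitrile in place of the gas phase lowers the barrier, counted from the separated molecules, by 1.9 kcal/mol, and at B3LYP-D3(BJ)/def2-SVP, in electronic energy, the SMD (solvation model based on density) continuum model of acetonitrile in place of the gas phase lowers the barrier, counted from the separated molecules, by 1.2 kcal/mol. For the other solvent, at B3LYP-D3(BJ)/def2-SVP, in electronic energy, a conductor-like polarizable continuum model of toluene in place of the gas phase moves the barrier, counted from the separated molecules, by 0.9 kcal/mol: the two values count as about the same, and at B3LYP-D3(BJ)/def2-SVP, in electronic energy, the SMD (solvation model based on density) continuum model of toluene in place of the gas phase moves the barrier, counted from the separated molecules, by 0.5 kcal/mol: the two values count as about the same.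

Where does the step lead? The path ends with a reaction energy of -54.7 kcal/mol at B3LYP-D3(BJ)/def2-SVP in the gas phase, in electronic energy, between the minima at the two ends of the path. The step has a reaction energy of -54.9 kcal/mol at ωB97M-V/def2-TZVP//B3LYP-D3(BJ)/def2-SVP in the gas phase, in electronic energy, between the minima at the two ends of the path. The calculation also holds a reaction energy of -51.8 kcal/mol at ωB97M-V/def2-TZVP//B3LYP-D3(BJ)/def2-SVP in the gas phase, in electronic energy, between the separate, relaxed molecules of the two sides. The blind forecast of -54.0 kcal/mol for the reaction energy in electronic energy between the separate, relaxed molecules of the two sides at ωB97M-V/def2-TZVP//B3LYP-D3(BJ)/def2-SVP in the gas phase lies 2.2 kcal/mol under the calculated value.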